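`O=[S:2]1(=O)[CH2:1][CH:8]=[C:7](Cl)[C@H:6]1c1ccccc1`

What sits on the atoms that react? S2 carries two oxygens and stands in a ring of five atoms with C1, C8, C7 and C6. C1 is a methylene carbon, C6 carries a phenyl group and one hydrogen, and its neighbour C7 carries a chlorine atom. C8, with one hydrogen, is doubly bonded to C7. The reaction as drawn is `O=[S:2]1(=O)[CH2:1][CH:8]=[C:7](Cl)[C@H:6]1c1ccccc1>>O=[S:2]=O.Cl/[C:7]([CH:8]=[CH2:1])=[CH:6]/c1ccccc1`. The step drawn here, read from left to right, is a cheletropic loss of sulfur dioxide from a 3-sulfolene to a diene.

What has to change? C1-S2 and C6-S2 break, and sulfur leaves the ring with its two oxygens. C1-C8 rises to a double bond, C7-C6 rises to a double bond, and C8-C7 drops to a single bond.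

Before any barrier can be trusted as a number, its level has to be known. The saddle point and the minima on both sides were optimised at B3LYP-D3(BJ)/def2-SVP in the gas phase, and every other level here is a single point on those structures. What follows is electronic energy at B3LYP-D3(BJ)/def2-SVP in the gas phase wherever nothing else is named, with each barrier counted from the reactant at its lowest located minimum.

How far does the barrier of this step depend on the level? What does the other basis set do, first with the dispersion term left out? Going from B3LYP-D3(BJ)/def2-SVP to B3LYP/6-31G(d)//B3LYP-D3(BJ)/def2-SVP, in electronic energy in the gas phase, raises the barrier, counted from the reactant at its lowest located minimum, by 2.2 kcal/mol. And with that term kept? Going from B3LYP-D3(BJ)/def2-SVP to B3LYP-D3(BJ)/6-31G(d)//B3LYP-D3(BJ)/def2-SVP, in electronic energy in the gas phase, raises the barrier, counted from the reactant at its lowest located minimum, by 2.2 kcal/mol. Now the same basis set with another functional. Going from B3LYP-D3(BJ)/def2-SVP to PBE0-D3(BJ)/def2-SVP//B3LYP-D3(BJ)/def2-SVP, in electronic energy in the gas phase, raises the barrier, counted from the reactant at its lowest located minimum, by 7.6 kcal/mol. The remaining level differs in functional and basis set alike. Going from B3LYP-D3(BJ)/def2-SVP to ωB97X-D/6-311+G(d,p)//B3LYP-D3(BJ)/def2-SVP, in electronic energy in the gas phase, raises the barrier, counted from the reactant at its lowest located minimum, by 10.1 kcal/mol.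

Differences alone leave open where the barrier stands at each level. How high is it, starting from the level of the geometry? Keeping the structures of the saddle point and of the minima on both sides as B3LYP-D3(BJ)/def2-SVP gave them, the barrier in electronic energy above the reactant at its lowest located minimum in the gas phase is 19.9 kcal/mol at B3LYP-D3(BJ)/def2-SVP, 22.1 kcal/mol at B3LYP/6-31G(d), 22.1 kcal/mol at B3LYP-D3(BJ)/6-31G(d), 27.5 kcal/mol at PBE0-D3(BJ)/def2-SVP and 30.0 kcal/mol at ωB97X-D/6-311+G(d,p).

That leaves the other end of the step. What energy lies between the separate molecules of the two sides, and does its sign stay the same from level to level? The calculation starts with a reaction energy in electronic energy between the separate, relaxed molecules of the two sides at B3LYP-D3(BJ)/def2-SVP in the gas phase that comes to 6.1 kcal/mol. Next comes a reaction energy in electronic energy between the separate, relaxed molecules of the two sides at B3LYP/6-31G(d)//B3LYP-D3(BJ)/def2-SVP in the gas phase that comes to -0.3 kcal/mol. Then there is a reaction energy in electronic energy between the separate, relaxed molecules of the two sides at B3LYP-D3(BJ)/6-31G(d)//B3LYP-D3(BJ)/def2-SVP in the gas phase that comes to 8.9 kcal/mol. The remaining two are a reaction energy in electronic energy between the separate, relaxed molecules of the two sides at PBE0-D3(BJ)/def2-SVP//B3LYP-D3(BJ)/def2-SVP in the gas phase that comes to 16.9 kcal/mol and a reaction energy in electronic energy between the separate, relaxed molecules of the two sides at ωB97X-D/6-311+G(d,p)//B3LYP-D3(BJ)/def2-SVP in the gas phase that comes to 9.9 kcal/mol.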